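`N#CC[C:2]1=[CH:9][C@@H:6](c2ccccc2)[N:5]=[N:8][CH2:7]1>>N#CC[C:2](/[CH:9]=[CH:6]/c1ccccc1)=[CH2:7].[N:5]#[N:8]`

`Cl[C:2]1=[CH:9][C@@H:6](c2ccccc2)[N:5]=[N:8][CH2:7]1>>Cl[C:2](/[CH:9]=[CH:6]/c1ccccc1)=[CH2:7].[N:5]#[N:8]`

The two reactions shown share their class: either one, taken from left to right as drawn, is a retro-Diels-Alder loss of dinitrogen from a 3,6-dihydropyridazine to a diene.

Both the cyanomethyl member and the chloro member have one molecule on the left-hand side and two on the right-hand side, and their atoms carry the same labels. Each left-hand side holds a six-membered ring with two adjacent nitrogen atoms and a phenyl group on a ring carbon. Around the labelled ring, C2 is doubly bonded to C9, C9 is bonded to C6, which bears the phenyl group, C6 is bonded to N5, N5 doubly to N8, N8 to C7, and C7 to C2. Each right-hand side holds dinitrogen and an open-chain diene. The bonds C6-N5 and C7-N8 are gone, and the ring is gone with them. C6-C9 rises to a double bond. C2-C7 rises to a double bond. C9-C2 drops to a single bond. N5 and N8 are triply bonded in dinitrogen.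

The one group that is changed stands on C2: a cyanomethyl group in the cyanomethyl member, a chlorine atom in the chloro member. The cyanomethyl group is joined to C2 through its own methylene carbon, the chlorine atom directly. On the left-hand side, C2 is a ring atom next to C7, one end of the C7-N8 bond, and C9 separates it from C6, one end of the C6-N5 bond. On the right-hand side the group is still on C2, the diene carbon that joins C9 and the methylene end C7.

Only the medium changes; the reaction energies stay electronic and at B3LYP-D3(BJ)/def2-SVP; reactants and products keep their gas-phase structures, and the solvent model is applied to these in a single-point calculation; right-hand side less left-hand side, taken between the separate, relaxed molecules of the two sides: that is either member's reaction energy; a difference of 1.0 kcal/mol or less is too close to call; above that, the lower reaction energy is the more negative or less positive one.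

The cyanomethyl member's reaction energy in the gas phase amounts to -36.8 kcal/mol, the chloro member's to -37.7 kcal/mol; with a difference of 0.9 kcal/mol no lower member is named.

In a conductor-like polarizable continuum model of acetonitrile the reaction energy of the cyanomethyl member is -34.0 kcal/mol and that of the chloro member -35.6 kcal/mol; the difference comes to 1.6 kcal/mol, and the lower value belongs to the chloro member.

On paper, the chloro member's reaction forwards and the cyanomethyl member's backwards add up to an exchange, whose energy is the chloro member's reaction energy less the cyanomethyl member's.

As the medium changes, the cyanomethyl member's reaction energy shifts by +2.8 kcal/mol, the chloro member's by +2.1 kcal/mol; with its sign, the difference is -0.9 kcal/mol before and -1.6 kcal/mol after the change, 0.7 kcal/mol apart.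

For 315 counted pairs from 253 reactions of the class, the median shift of a reaction energy is 3.2 kcal/mol in size, the median change of a difference 0.4 kcal/mol; eight in ten differences change by 0.8 kcal/mol or less; 240 pairs can be ranked in the gas phase, and in the conductor-like model of acetonitrile the ranking is unchanged in 221, reversed in 1 and lost, as too close, in 18; the pairs counted for the class include this pair.

For a pair of the class that was not counted, the difference in the conductor-like model of acetonitrile can be put equal to the one in the gas phase, a rule that is off by 0.8 kcal/mol or less eight times out of ten; of the 240 ranked pairs the ranking survives in 221; a difference changes by 0.4 kcal/mol in the median, a reaction energy on its own shifts by 3.2 kcal/mol: at least twice as much; the counts compare one setting with the other and give no verdict on the continuum model.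

For this pair the rule is off by 0.7 kcal/mol, a miss within the 0.8 kcal/mol that covers eight pairs in ten; the call is too close in the gas phase; in the conductor-like model of acetonitrile the lower reaction energy belongs to the chloro member.

How often such an estimate holds was counted on some computed cases of the class; for further cases it may hold less often.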